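`COC(=O)[CH:1]=[N+:4]=[N-:6].CCN=[C:2]=[S:7]`

Ring first. Five reacting atoms make it up, and I walk round it: C1, C2, S7, N6, N4, and back to C1. Here is the reaction as drawn: `COC(=O)[CH:1]=[N+:4]=[N-:6].CCN=[C:2]=[S:7]>>CC/N=[C:2]1/[C@@H:1](C(=O)OC)[N:4]=[N:6][S:7]1`.

I take the diazo compound. C1 is the diazo carbon. It carries one hydrogen and the ester group. N4 is the central nitrogen. N6 is the terminal one. Now the isothiocyanate. C2 is its central carbon. It is doubly bonded to S7 and to the nitrogen that bears the ethyl group. That nitrogen stays outside the ring.

Now I compare the two sides, atom by atom. Two bonds form. C1-C2 forms and joins carbon to carbon. N6-S7 forms and joins nitrogen to sulfur. C1-N4 drops to a single bond. C2-S7 drops to a single bond. C2 keeps its double bond to the nitrogen bearing the ethyl group. On the product side C1 holds four different substituents: hydrogen, the ester group, C2 and N4. That settles the structures.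

As drawn, from left to right, this step is a 1,3-dipolar cycloaddition of a diazo compound to an isothiocyanate.

Two things stay open for me: where the transition state lies on the path, and in which sequence the two new bonds change. I fix my terms now. What follows is electronic energy at B3LYP-D3(BJ)/def2-SVP in the gas phase, with each barrier counted from the complex of the two partners, wherever nothing else is named. Bond orders are Wiberg bond orders in the IAO basis.

I put my eye on C1-C2 and N6-S7. Once 1% of the stretch of the path in which the bonds change lies behind, the electronic energy at B3LYP-D3(BJ)/def2-SVP in the gas phase has come to 21.1 kcal/mol above the complex of the two partners; C1-C2 measures 2.57 Å (bond order 0.07), N6-S7 measures 2.86 Å (0.03).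

Where does the transition state lie? The transition state lies at 36% of the stretch of the path in which the bonds change. I note for that saddle point a 32.4 kcal/mol barrier at B3LYP-D3(BJ)/def2-SVP in the gas phase, in electronic energy, above the complex of the two partners. Beside it stands a 32.1 kcal/mol barrier at ωB97M-V/def2-TZVP//B3LYP-D3(BJ)/def2-SVP in the gas phase, in electronic energy, above the complex of the two partners.

Is this transition state early or late? Early or late is judged here by the bond orders: on average the two forming bonds have come 38% of their way at the transition state (early under 40%, late over 60%), which makes it early; the place on the way, in per cent of the stretch, is a second measure.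

Which of C1-C2 and N6-S7 has come further at the transition state? At the transition state, C1-C2 is further along than N6-S7.

Do the two new bonds change together or one after the other? Along the path C1-C2 changes before N6-S7. The path runs in one stage.

At what place in the stretch does each new bond reach its midpoint? C1-C2 is half changed at 37% of the stretch of the path in which the bonds change, and N6-S7 is half changed at 53% of that stretch.

Then I return to N6-S7, with C1-C2 beside it. Once 97% of the stretch of the path in which the bonds change lies behind, the electronic energy at B3LYP-D3(BJ)/def2-SVP in the gas phase has come to 13.9 kcal/mol above the complex of the two partners; C1-C2 measures 1.55 Å (bond order 0.92), N6-S7 measures 1.94 Å (0.85). The point at 97% of that stretch is not the path's end: its energy stands 3.1 kcal/mol above the minimum at the product end of the path. The step comes out with a reaction energy of 10.8 kcal/mol at B3LYP-D3(BJ)/def2-SVP in the gas phase, in electronic energy, between the minima at the two ends of the path. With the geometries unchanged, a better level, ωB97M-V/def2-TZVP, gives this step a reaction energy of +2.9 kcal/mol.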